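Let's begin with the bonds that have to be made and broken in this step: `C/[C:3](O)=[CH:4]\[C:6](=[O:9])[CH:2]=O>>C[C@:3](O)([CH:2]=O)[CH:4]=[C:6]=[O:9]`. Read the two sides against each other. C3-C2 forms and C6-C2 breaks, so C2, with its oxygen and its hydrogen, leaves C6 and ends up on C3. What happens to the rest of the chain? C3-C4 drops to a single bond, and C6-C4 rises to a double bond. On the right-hand side, C3 carries the methyl group, the hydroxyl group and the formyl group, while C4, C6 and O9 make up a chain of two adjacent double bonds.

And the shape at the saddle point? Four of the five labelled atoms form a ring there, and outside it lies C6-O9, which is drawn as a double bond on both sides and changes only in its computed order. Where was that saddle point found? It was optimised at B3LYP-D3(BJ)/def2-SVP, in gas phase, along with the minima on both sides. Every other level you meet today is a single point on those geometries. That leaves two open questions for you. How high is the barrier at each level? And how far do the numbers differ from level to level?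

One convention before we start: what follows is electronic energy at B3LYP-D3(BJ)/def2-SVP in the gas phase wherever nothing else is named, with each barrier counted from the minimum at the reactant end of the path. Now the climb itself. For this shift of C2, the calculation gives a 62.5 kcal/mol barrier in electronic energy above the minimum at the reactant end of the path at B3LYP-D3(BJ)/def2-SVP in the gas phase. Take the first of the single points and you get a 63.8 kcal/mol barrier in electronic energy above the minimum at the reactant end of the path at B3LYP/def2-SVP//B3LYP-D3(BJ)/def2-SVP in the gas phase. The remaining single point comes to a 63.9 kcal/mol barrier in electronic energy above the minimum at the reactant end of the path at M06-2X/def2-TZVP//B3LYP-D3(BJ)/def2-SVP in the gas phase.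

Now turn to the two ends of the path. What separates the two minima? On the optimised structures themselves, you find a 7.3 kcal/mol reaction energy in electronic energy between the minima at the two ends of the path at B3LYP-D3(BJ)/def2-SVP in the gas phase. The first single point yields an 8.1 kcal/mol reaction energy in electronic energy between the minima at the two ends of the path at B3LYP/def2-SVP//B3LYP-D3(BJ)/def2-SVP in the gas phase. The other one yields a 2.2 kcal/mol reaction energy in electronic energy between the minima at the two ends of the path at M06-2X/def2-TZVP//B3LYP-D3(BJ)/def2-SVP in the gas phase.

Back to the barrier, then, with the geometry's own level as your reference. What is the shift for each single point? Taking them in the order you have just heard, set against B3LYP-D3(BJ)/def2-SVP, B3LYP/def2-SVP//B3LYP-D3(BJ)/def2-SVP raises the barrier, counted from the minimum at the reactant end of the path, by 1.2 kcal/mol, both in electronic energy in the gas phase. For the remaining one, set against B3LYP-D3(BJ)/def2-SVP, M06-2X/def2-TZVP//B3LYP-D3(BJ)/def2-SVP raises the barrier, counted from the minimum at the reactant end of the path, by 1.3 kcal/mol, both in electronic energy in the gas phase.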